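`C[SiH:3](C)[CH2:2][C:7](c1ccc(Br)cc1)=[O:8]`

Si3-O8 has to form and Si3-C2 has to break, and the whole step is written `C[SiH:3](C)[CH2:2][C:7](c1ccc(Br)cc1)=[O:8]>>C[SiH:3](C)[O:8][C:7](c1ccc(Br)cc1)=[CH2:2]`. Notes to self, to keep the atoms straight. On the left, Si3 carries two methyl groups and one hydrogen, and its fourth bond goes to the methylene carbon C2. C2 is bonded to the carbonyl carbon C7, C7 also carries a phenyl ring with bromine para to it, and O8 is the carbonyl oxygen, double-bonded to C7. On the right, Si3 keeps both methyl groups and its hydrogen, but its fourth bond now goes to O8, and C2 is a methylene end, double-bonded to C7. So the silicon group moves from one end of the chain C2, C7, O8 to the other. Along with that, C2-C7 rises to a double bond and C7-O8 drops to a single bond. C2 carries two hydrogens on both sides. C7 has three neighbours on both sides: C2, O8 and a ring carbon. O8 is bonded to C7 alone on the left and to both C7 and Si3 on the right. The ring and its bromine stay as drawn.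

As drawn, from left to right, this step is a 1,3-shift of a silyl group from carbon to oxygen.

Ground rules for the numbers: what follows is electronic energy at B3LYP-D3(BJ)/def2-SVP in the gas phase wherever nothing else is named, with each barrier counted from the minimum at the reactant end of the path. Also, by bond order is meant the Wiberg bond order in the IAO basis. Si3-C2 and Si3-O8 are the two bonds to watch along the path.

How long are Si3-O8 and Si3-C2 partway up, and what bond orders do they carry? 25% into the stretch of the path in which the bonds change, the electronic energy at B3LYP-D3(BJ)/def2-SVP in the gas phase stands at 22.3 kcal/mol above the minimum at the reactant end of the path; Si3-O8 is 2.23 Å long (bond order 0.17), Si3-C2 is 2.01 Å long (0.74).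

Where does the transition state lie? The transition state comes at 57% of the stretch of the path in which the bonds change. Judged by how far the bond changes have come at the transition state, 55% on average (under 40% early, over 60% late), the transition state is central; the per cent of the stretch says where it lies on the way, which is another measure. The path runs in one stage.

How high does the transition state stand? The climb to it comes out as a 33.2 kcal/mol barrier in electronic energy above the minimum at the reactant end of the path at B3LYP-D3(BJ)/def2-SVP in the gas phase. Beside it stands a 29.7 kcal/mol barrier in electronic energy above the minimum at the reactant end of the path at ωB97M-V/def2-TZVP//B3LYP-D3(BJ)/def2-SVP in the gas phase.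

Now Si3-O8 and Si3-C2 again: what lengths and bond orders do they have at the close of the stretch in which they change? 100% into the stretch of the path in which the bonds change, the electronic energy at B3LYP-D3(BJ)/def2-SVP in the gas phase stands at 15.0 kcal/mol above the minimum at the reactant end of the path; Si3-O8 is 1.76 Å long (bond order 0.70), Si3-C2 is 2.76 Å long (0.04).

The point at 100% of that stretch is not the path's end: its energy stands 20.4 kcal/mol above the minimum at the product end of the path. For the whole step, the calculation gives a reaction energy of -5.4 kcal/mol in electronic energy between the minima at the two ends of the path at B3LYP-D3(BJ)/def2-SVP in the gas phase.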